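Two bonds are at stake in `C1c2c(O)c(O)ccc2[C@@H](C[N:1](CCC)CCC)C1.[CH3:5][Br:9]>>C(CC)[N+:1](C[C@H]1CCc2c(O)c(ccc21)O)([CH3:5])CCC.[Br-:9]`: N1-C5 forms and C5-Br9 breaks. As drawn, the step is an SN2 attack on an alkyl halide by a tertiary amine. In the reactants N1 carries three carbon substituents, two propyl groups and a methylene that joins it to the ring, and C5 is the methyl carbon bound to Br9. In the product N1 carries a fourth carbon, C5, and a formal positive charge, and Br9 stands alone as an anion.

What has to be known before a barrier for this step means anything? Which kind of energy is quoted, and from which zero? How high is the saddle point in each case? A number needs its terms: energies are gas-phase electronic energy, measured from the separated molecules, if nothing else is said. Both energies and geometries come from OrbMol v2 (a neural network potential).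

How high, then, is the saddle point on those terms? The computation yields a barrier of 18.6 kcal/mol above the isolated molecules, in electronic energy. That figure contains electronic energy alone. What is it worth once thermal terms join it? The free energy used here treats low modes after Grimme: each vibration receives an entropy between that of a harmonic oscillator and that of a free rotor, closer to the rotor the softer the vibration, while zero-point energy and enthalpy stay harmonic. The barrier measured from the separated molecules climbs by 15.1 kcal/mol as free energy (1 atm, 298 K, Grimme's treatment of low modes) takes the place of electronic energy. On that footing this step carries a barrier of 33.7 kcal/mol above the isolated molecules, in free energy. The path started from a single initial conformer.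

One question remains: from where is the count made? Two partners give two possible zeros, and each has to be named. From the two partners' complex the electronic barrier is 8.0 kcal/mol higher than from the separate molecules. The computed figure on that second zero is a barrier of 26.6 kcal/mol above the complex of both partners, in electronic energy. Beside it stands a barrier of 29.1 kcal/mol above the two partners' complex, in free energy. The potential imitates ωB97M-V in def2-TZVPD.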